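A pyridine ring and a benzene ring are joined through an amide link in compound P, `[O:1]=[C:3](c1cc(C)c(CNCCO)c[n:5]1)[NH:2][c:4]1c(c(cc(F)c1)-c1cc2c(cc1)OCCO2)C`. The carbonyl carbon C3 sits on the pyridine ring, on the carbon beside the ring nitrogen N5. That ring also carries a methyl group and a methylene group, and the methylene leads through an amine nitrogen to a chain ending in a hydroxyl group. N2 holds H2 and C4 of the benzene ring, which bears a methyl group beside C4, a fluorine atom and a further benzene ring fused to a dioxane ring.

A benzene ring and a quinazoline ring system are joined in compound Q, `[C:11](=[O:12])([NH:8][c:7]1[c:13](cccc1)OC)[CH2:10]Oc1ncnc2ccccc21`, by a chain running from N8 through C11 and C10 to an ether oxygen on the pyrimidine part of the quinazoline. C7 of the benzene ring holds N8, and its ring neighbour C13 holds a methoxy group.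

Each shows a turn around the carbon-nitrogen bond in an N-aryl amide. The moving part looks alike in both drawings: a carbonyl carbon with its oxygen, bonded to a nitrogen that holds a hydrogen and a benzene ring carbon. The difference lies on the carbonyl carbon. C3 is bonded to a pyridine ring carbon, with N5 beside that carbon, whereas C11 is bonded to the methylene carbon C10, and the chain there carries its ring system beyond an ether oxygen. The benzene rings differ as well, with a methyl group beside C4 and a methoxy group on C13.

The origin of structures and energies is a neural network potential, OrbMol v2. Compound P comes first. In the starting form C4 of compound P stands on the side of O1, and in the final form H2 does. C3-N2 of compound P is 1.36 Å in the starting form, 1.43 Å at the top of the barrier and 1.36 Å in the final form. The distance H2···N5 of compound P goes from 2.1 Å in the starting form to 3.3 Å at the top of the barrier and to 3.8 Å in the final form. A turn about N2-C4 of compound P comes with the motion. Energies are gas-phase electronic energy, counted from the starting form. The calculation returns a barrier of 22.0 kcal/mol for compound P. A single starting conformer stands behind each barrier. The step of compound P ends 7.8 kcal/mol above its start. The potential aims to copy ωB97M-V/def2-TZVPD.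

Compound Q follows, with C11-N8 as its axis. The side of O12 of compound Q is held by C7 in the starting form and by H8 in the final form. C11-N8 of compound Q is 1.36 Å in the starting form, 1.44 Å at the top of the barrier and 1.37 Å in the final form. At the top of the barrier the total of the bond angles around N8 of compound Q comes to about 340°; it is 359° in the starting form and 356° in the final form. At the top of the barrier C7 and H8 of compound Q straddle the carbonyl plane and lean toward O12. At the top of the barrier the torsion angle O12-C11-N8-H8 of compound Q comes to 65°; it is about 170° in the starting form and about 15° in the final form. The dihedral angle O12-C11-N8-C7 of compound Q reads -66° at the top of the barrier, against about 0° in the starting form and about 170° in the final form. C11-O12 of compound Q reads 1.19 Å at the top of the barrier, against 1.21 Å in the starting form and 1.21 Å in the final form. C11-C10 of compound Q reads 1.51 Å at the top of the barrier, against 1.53 Å in the starting form and 1.53 Å in the final form. The group joined through C7-N8 of compound Q turns as well. The twist about C7-N8 (zero when flat) of compound Q is about 10° in the starting form, about 30° at the top of the barrier and about 60° in the final form. This turn requires a barrier of 15.3 kcal/mol for compound Q. Counted from the start, the final form of compound Q is 2.8 kcal/mol higher. A single saddle point was found for each molecule, and more may exist. The reverse step crosses a barrier of 12.5 kcal/mol for the way back of compound Q.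

Compound Q passes over a barrier 6.7 kcal/mol lower than that of compound P. The drawings place a pyridine ring on C3 and a methylene carbon on C11, and the rings on the nitrogen atoms carry different groups. These are different molecules, so a gap in barrier need not come from the axis alone.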